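In `CCC[C:6]1=[CH:5][C@:11]2(C)[N:8]=[N:9][C@H:3]1[N:2]=[N:1]2>>CCC[c:6]1[cH:3][n:9][n:8][c:11](C)[cH:5]1.[N:2]#[N:1]` a methyl group sits on C11 and a hydrogen on C3, the two bridgehead carbons of the reactant. As drawn, from left to right, this step is a retro-Diels-Alder loss of dinitrogen from the bicyclic adduct of an azine and an alkyne. Three two-atom bridges join these bridgeheads, each drawn with a double bond: N1-N2, N9-N8 and C5-C6. Next to C11, C5 bears a hydrogen; next to C3, C6 bears a propyl chain. C11-N1 and N2-C3 break, which frees N1 and N2 as dinitrogen, and N1-N2 is drawn as a triple bond in that molecule. New in the other product is a pyridazine ring of six atoms, C3, C6, C5, C11, N8 and N9, with its two nitrogen atoms adjacent. In this ring C11-N8, C11-C5, C3-N9 and C3-C6, single in the reactant, gain double-bond character, and N9-N8 and C5-C6, double in the reactant, give up theirs. C11 now bears the methyl group, N8 and C5; C3 bears its hydrogen, N9 and C6. Counted from the reactant at its lowest located minimum: electronic energies, gas phase, geometries from B3LYP-D3(BJ)/def2-SVP throughout. This step's barrier is 1.2 kcal/mol at B3LYP-D3(BJ)/def2-SVP and 0.7 kcal/mol at B3LYP-D3(BJ)/def2-TZVP: it moves by -0.5 kcal/mol. In its class 54 steps are computed alike, median move -0.5 kcal/mol; eight of ten are found in the span from -0.6 kcal/mol to -0.4 kcal/mol: this step lies inside that span. For a next step computed alike expect the barrier at B3LYP-D3(BJ)/def2-TZVP within 0.1 kcal/mol of its barrier at B3LYP-D3(BJ)/def2-SVP plus the class's median: of the steps counted, eight of ten or more bear that out. Before anything is added, this step's two barriers stand 0.5 kcal/mol apart; the class's median added gives a sum of 0.7 kcal/mol, 0.0 kcal/mol away: within the allowance. This step belongs to the 54 steps counted.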